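`N#CC[N:8]=[N+:1]=[N-:9].C[CH:4]=[CH2:5]`

Let us start with the bonds. N8-C4 forms and N9-C5 forms, and that is all the new bonding we need between the azide `N#CC[N:8]=[N+:1]=[N-:9]` and propene `C[CH:4]=[CH2:5]`. N8 is the azide nitrogen that carries the cyanomethyl group, N1 is the middle nitrogen, N9 is the terminal one. On the alkene, C4 bears the methyl group and C5 is the methylene end. C4-C5 drops to a single bond, and N8-N1 drops to a single bond as well. What we draw on the right is `C[C@@H:4]1[N:8](CC#N)[N:1]=[N:9][CH2:5]1`, a five-membered ring in which the methyl-bearing carbon sits next to the substituted nitrogen.

At the saddle point the reacting atoms N8, N1, N9, C5 and C4 form a ring of five atoms. The saddle point and the minima on both sides were optimised at B3LYP-D3(BJ)/def2-SVP in the gas phase; the two remaining levels are single points on those structures.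

Now we write our questions on the board. How high is the climb from the two separate molecules to this saddle point? How much energy is set free once the ring is closed? And how does each answer depend on the level we ask?

A word on conventions before any energy: unless something else is named, an energy here is an electronic energy at B3LYP-D3(BJ)/def2-SVP in the gas phase, and a barrier is counted from the separated molecules.

For the geometry's own level, we get an 11.7 kcal/mol barrier in electronic energy above the separated molecules at B3LYP-D3(BJ)/def2-SVP in the gas phase. The ring closure comes with a reaction energy of -31.8 kcal/mol in electronic energy between the separate, relaxed molecules of the two sides at B3LYP-D3(BJ)/def2-SVP in the gas phase.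

Next we take the level that shares the name of its functional with the one we began from. There the calculation finds a 16.6 kcal/mol barrier in electronic energy above the separated molecules at B3LYP/6-31G(d)//B3LYP-D3(BJ)/def2-SVP in the gas phase. Set against our starting level, in electronic energy in the gas phase, the change from B3LYP-D3(BJ)/def2-SVP to B3LYP/6-31G(d)//B3LYP-D3(BJ)/def2-SVP raises the barrier, counted from the separated molecules, by 4.8 kcal/mol. For the products we note a reaction energy of -28.1 kcal/mol in electronic energy between the separate, relaxed molecules of the two sides at B3LYP/6-31G(d)//B3LYP-D3(BJ)/def2-SVP in the gas phase.

Then the third level, which keeps the basis set of the optimisation. Here the saddle point stands for a 15.8 kcal/mol barrier in electronic energy above the separated molecules at ωB97X-D/def2-SVP//B3LYP-D3(BJ)/def2-SVP in the gas phase. On the product side we write down a reaction energy of -38.6 kcal/mol in electronic energy between the separate, relaxed molecules of the two sides at ωB97X-D/def2-SVP//B3LYP-D3(BJ)/def2-SVP in the gas phase. As for the difference on the way in, in electronic energy in the gas phase, the change from B3LYP-D3(BJ)/def2-SVP to ωB97X-D/def2-SVP//B3LYP-D3(BJ)/def2-SVP raises the barrier, counted from the separated molecules, by 4.1 kcal/mol.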